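`C[C:9]([CH:7]=[CH2:5])=[CH2:2].c1ccc([CH:8]=[S:3])cc1>>C[C:9]1=[CH:7][CH2:5][S:3][C@H:8](c2ccccc2)[CH2:2]1`

`O=C[C:9]([CH:7]=[CH2:5])=[CH2:2].c1ccc([CH:8]=[S:3])cc1>>O=C[C:9]1=[CH:7][CH2:5][S:3][C@@H:8](c2ccccc2)[CH2:2]1`

Read from left to right, both reactions drawn here are of one class: each is a hetero-Diels-Alder reaction of a diene with a thiocarbonyl compound.

Common to both reactions is the thiocarbonyl partner, thiobenzaldehyde, in which C8 carries a phenyl group and a double bond to S3. Also common is the four-carbon chain of the diene, with double bonds at C2-C9 and C7-C5, joined through the single bond C9-C7. Two new bonds form in each reaction, C2-C8 and C5-S3, and these link the ends of the diene to the carbon and the sulfur of the thiocarbonyl group. No pair of bonded atoms is separated. C8-S3 drops to a single bond, as do C2-C9 and C7-C5, while C9-C7 rises to a double bond. The one group that differs stands on C9, an inner carbon of the diene: a methyl group in the methyl member, a formyl group in the formyl member. C9 gains no new bond itself. It is bonded directly to C2, a terminus of the diene that forms C2-C8, and C7 stands between it and C5. Each product is a six-membered ring of five carbons and one sulfur, running through C2, C8, S3, C5, C7 and C9, with a double bond between C9 and C7. The phenyl group remains on C8, next to the sulfur, and the methyl or formyl group remains on C9.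

One set of geometries, from B3LYP-D3(BJ)/def2-SVP, serves both levels; the numbers compared are electronic energies in the gas phase; two barriers that lie 1.0 kcal/mol or less apart count as too close to call; either member's barrier starts from the separated molecules. Each member's transition state is the exo one; the endo paths are not compared here.

For the methyl member the barrier at B3LYP/def2-SVP is 14.7 kcal/mol, for the formyl member it is 12.8 kcal/mol, a gap of 1.9 kcal/mol with the formyl member as the lower.

At B3LYP-D3(BJ)/def2-SVP the barrier is 4.8 kcal/mol for the methyl member and 2.7 kcal/mol for the formyl member: the formyl member has the lower barrier, by 2.1 kcal/mol.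

Set against B3LYP/def2-SVP, B3LYP-D3(BJ)/def2-SVP moves the methyl member's barrier by -9.9 kcal/mol and the formyl member's by -10.1 kcal/mol; with its sign, as the formyl member's barrier less the methyl member's, the gap reads -1.9 kcal/mol and then -2.1 kcal/mol: a move of 0.2 kcal/mol.

Over 80 counted pairs, made of 107 reactions of this class, by size, the median move is 11.7 kcal/mol for a barrier and 0.5 kcal/mol for a gap, and eight gaps of ten move by 1.2 kcal/mol or less; 46 of the pairs have a gap that is called at B3LYP/def2-SVP: at B3LYP-D3(BJ)/def2-SVP the order is kept in 38 of these, turned round in 1 and too close to call in 7; this pair is one of those counted.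

With a further pair of the class in view, carry the gap over from B3LYP/def2-SVP to B3LYP-D3(BJ)/def2-SVP unchanged and allow 1.2 kcal/mol, which covers eight cases of ten; a single barrier is another matter: its median move, 11.7 kcal/mol, is at least twice the gap's, 0.5 kcal/mol; these numbers are on the change of level alone, not on how true either level is.

For this pair the gap's move is 0.2 kcal/mol: within the 1.2 kcal/mol that covers eight cases of ten; the order of the two holds, with the formyl member the lower at B3LYP/def2-SVP as at B3LYP-D3(BJ)/def2-SVP.

How often such an estimate holds was counted on some computed cases of the class; for further cases it may hold less often.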